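`C/[N:6]=[C:4](\C(F)(F)F)[O:3][c:8]1ccc([N+](=O)[O-])cc1>>C[N:6]([C:4](C(F)(F)F)=[O:3])[c:8]1ccc([N+](=O)[O-])cc1`

`COc1cc[c:8]([O:3]/[C:4](C(F)(F)F)=[N:6]/C)cc1>>COc1cc[c:8]([N:6](C)[C:4](C(F)(F)F)=[O:3])cc1`

One class holds both reactions shown: taken from left to right as drawn, either one is a Chapman rearrangement.

The single change between the two structures is one group on the benzene ring: the nitro member carries a nitro group at the spot where the methoxy member carries a methoxy group. On the left-hand side of each reaction stands one molecule: the ring carbon C8 holds O3, O3 holds C4, and C4 is double-bonded to N6, with a trifluoromethyl group on C4 and a methyl group on N6. On the right-hand side stands one molecule again, an amide and an isomer of the left-hand side: N6 is bonded to C4 and to the ring carbon C8, and O3 is the carbonyl oxygen on C4.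

The bond changes are the same in both members. The right-hand side has a bond that the left-hand side has not: C8-N6 forms. C8-O3 breaks and is gone from the right-hand side. O3-C4 rises to a double bond, and C4-N6 drops to a single bond.

The changed group stands on the ring carbon opposite C8, with two ring carbons between that carbon and C8 on either way round the ring. That places it further off from the atoms whose bonds change: it is on none of them and next to none of them, on the left-hand side and the right-hand side alike.

Neither kind of energy has structures of its own: structures and harmonic frequencies are those of B3LYP-D3(BJ)/def2-SVP; only the kind of energy changes; level and medium stay B3LYP-D3(BJ)/def2-SVP and the gas phase; both reaction energies are defined alike: the difference between the reactant and the product, each at its lowest located minimum, with the left-hand side subtracted; reaction energies are ranked with their signs, the more negative being the lower, and not ranked at 1.0 kcal/mol or less apart; the conditions behind a free energy are an ideal gas at 1 atm for each molecule, and 298.15 K.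

For the reaction energy in electronic energy the calculation returns -19.8 kcal/mol for the nitro member and -22.6 kcal/mol for the methoxy member, so that the methoxy member lies 2.8 kcal/mol lower.

The nitro member's reaction energy in free energy amounts to -19.1 kcal/mol, the methoxy member's to -21.1 kcal/mol: the methoxy member is lower in reaction energy by 2.0 kcal/mol.

The difference, the methoxy member's reaction energy less the nitro member's, is what a formal exchange would cost or give: the methoxy member's reaction forwards together with the nitro member's backwards.

The step from electronic energy to free energy changes the reaction energy of the nitro member by +0.7 kcal/mol and that of the methoxy member by +1.5 kcal/mol: the difference goes from -2.8 kcal/mol to -2.0 kcal/mol, a change of 0.8 kcal/mol.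

Within the class (178 counted pairs from 132 reactions), the median shift of a reaction energy is 1.0 kcal/mol in size, the median change of a difference 0.5 kcal/mol; eight in ten differences change by 0.9 kcal/mol or less; of 67 pairs with a lower member in electronic energy, that member is still the lower in free energy in 55, the other one in none, and the call is too close in 12; that count includes this pair.

For one more pair from the class, the difference in electronic energy serves as the estimate in free energy, to within 0.9 kcal/mol eight times out of ten; in 55 of the 67 ranked pairs the lower member stays the same; for a single reaction energy the median shift is 1.0 kcal/mol, two times the difference's 0.5 kcal/mol or more; the accuracy of the harmonic treatment is not what these counts test.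

Held against that rule, this pair's difference changes by 0.8 kcal/mol, within the rule's 0.9 kcal/mol; and the methoxy member keeps the lower reaction energy from electronic energy to free energy.

How often such an estimate holds was counted on some computed cases of the class; for further cases it may hold less often.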